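`CC(C)[C:6]1=[CH:4][C@H:3](C)[C:7](=[O:8])[CH2:5]1>>CC(C)[C:6](/[CH:4]=[CH:3]/C)=[CH2:5].[C-:7]#[O+:8]`

`C[C@H:3]1[CH:4]=[C:6](C=O)[CH2:5][C:7]1=[O:8]>>C/[CH:3]=[CH:4]/[C:6](C=O)=[CH2:5].[C-:7]#[O+:8]`

As drawn, from left to right, either reaction is a cheletropic loss of carbon monoxide from a cyclic ketone to a diene.

What stays the same in the isopropyl member and the formyl member is the ring and its reacting atoms. Each reactant is a cyclic ketone with five ring atoms and one ring double bond. The ketone carbon is C7, double-bonded to O8 and flanked by two ring carbons: C3, a stereocentre that carries a methyl group, and the methylene carbon C5. The ring double bond joins C4 and C6. In both reactions C3-C7 breaks and C5-C7 breaks, and no new bond forms between separate atoms. As drawn, C3-C4 rises to a double bond, C6-C5 rises to a double bond, C7-O8 rises to a triple bond, and C4-C6 drops to a single bond. C7 and O8 leave as carbon monoxide, and the other product is an open-chain diene with a trans C3-C4 double bond and a methylene end at C5. The one group that is changed stands on C6: an isopropyl group in the isopropyl member, a formyl group in the formyl member. C6 takes part in neither breaking bond. It stands next to C5, which loses its bond to C7, and it keeps the group in the diene.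

Either member's barrier starts from the reactant at its lowest located minimum; the barriers are given at B3LYP-D3(BJ)/def2-SVP, in the gas phase, all of them; one set of geometries, from B3LYP-D3(BJ)/def2-SVP, serves both kinds of energy, and the harmonic frequencies come from there too; gaps of 1.0 kcal/mol or less are left uncalled; the free energies are for 298.15 K, each molecule taken as an ideal gas at 1 atm.

The isopropyl member comes to a barrier of 52.7 kcal/mol in electronic energy, the formyl member to one of 49.6 kcal/mol; between the two lies a gap of 3.1 kcal/mol, the formyl member being the lower.

In free energy the calculation gives 49.3 kcal/mol for the isopropyl member and 46.1 kcal/mol for the formyl member: the two lie 3.2 kcal/mol apart, and the formyl member has the lower barrier.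

The change from electronic energy to free energy moves the isopropyl member's barrier by -3.4 kcal/mol and the formyl member's by -3.5 kcal/mol: the gap (the formyl member's barrier less the isopropyl member's) goes from -3.1 kcal/mol to -3.2 kcal/mol and so moves by 0.1 kcal/mol.

With 320 pairs of 264 reactions of this class counted, by size, the median move is 3.0 kcal/mol for a barrier and 0.3 kcal/mol for a gap, and eight gaps of ten move by 0.8 kcal/mol or less; counted over the 131 pairs whose gap is called in electronic energy: the same order in free energy in 111, the other order in none, too close to call in 20; this pair is one of those counted.

Turning to a further pair of the class, the gap in free energy is usually found within 0.8 kcal/mol of the gap in electronic energy; a single barrier is another matter: its median move, 3.0 kcal/mol, is at least twice the gap's, 0.3 kcal/mol; what is counted is what the change of the kind of energy does to a pair's gap, not the error of the harmonic treatment.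

For this pair the gap's move is 0.1 kcal/mol: within the 0.8 kcal/mol that covers eight cases of ten; the formyl member has the lower barrier in electronic energy and in free energy alike: the order holds.

How often such an estimate holds was counted on some computed cases of the class; for further cases it may hold less often.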